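In `C[C:2](CC1OCCO1)([CH3:3])[N+:8](=[O:1])[O-:9]>>C[C:2](CC1OCCO1)=[CH2:3].[N:8](=[O:1])[OH:9]` the bonds to account for are H3-C3 and C2-N8, which break, and H3-O9, which forms. The step drawn here, read from left to right, is a five-centre loss of nitrous acid from a nitroalkane.

Which groups stand at the reacting atoms? C2 carries the nitro nitrogen N8, the methyl carbon C3, a second methyl group and a methylene link to the side chain's ring. That ring has five members, two of them oxygen. H3 is one of the hydrogens on C3, and O9 is the nitro oxygen with the negative formal charge. In the same step C3-C2 rises to a double bond.

How stretched are the reacting bonds at the saddle point? They start from an H3-C3 distance of 1.10 Å at the reactant end of the path and a C2-N8 distance of 1.55 Å. The saddle point shows H3-O9 at 1.27 Å and H3-C3 at 1.37 Å and C2-N8 at 2.28 Å at the transition state.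

How far has each bond come? Bond orders are Wiberg bond orders in the IAO basis and charges are IAO charges, at B3LYP-D3(BJ)/def2-SVP. For the two bonds to the moving hydrogen, H3-O9 has covered 57% of the way to its product bond order at the transition state, and H3-C3 has covered 56% of the way to its product bond order. H3-O9 and H3-C3 are about equally far along at the transition state. For the bond to nitrogen, C2-N8 has covered 77% of the way to its product bond order at the transition state. At the transition state, H3-C3 is less advanced than C2-N8: the bond order of H3-C3 at the transition state, 0.42, is larger than that of C2-N8, 0.19.

Where does this place the saddle point between reactant and product? On average the three forming and breaking bonds stand at 63% of their change in bond order at the transition state, and the transition state is late. The path has a single stage.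

What happens to the charge on the atoms involved? For the moving hydrogen, the calculation has H3 with a charge of 0.15 e at the reactant end of the path and H3 with a charge of 0.29 e at the transition state. For the nitrogen it has N8 with a charge of 0.55 e at the reactant end of the path and N8 with a charge of 0.27 e at the transition state.

How high is the climb? Unless the sentence names something else, read every energy as electronic energy at ωB97M-V/def2-TZVP on geometries from B3LYP-D3(BJ)/def2-SVP in the gas phase and every barrier as measured from the reactant at its lowest located minimum. The calculation gives a barrier of 46.3 kcal/mol above the reactant at its lowest located minimum, in electronic energy at ωB97M-V/def2-TZVP//B3LYP-D3(BJ)/def2-SVP in the gas phase.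

Where does the step end? It closes with a 23.4 kcal/mol reaction energy between the separate, relaxed molecules of the two sides, in electronic energy at ωB97M-V/def2-TZVP//B3LYP-D3(BJ)/def2-SVP in the gas phase.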